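On seeing the structures, the forecaster pictured one carbon of a cumulated chain behaving as a carbene equivalent toward a plain alkene. What is drawn is this: `C[NH:4][CH:9]=[C:3]=N.[CH2:6]=[CH2:8]>>[H]/N=[C:3](/[CH:9]1[CH2:6][CH2:8]1)[NH:4]C`. To fix the names, partner A is `C[NH:4][CH:9]=[C:3]=N`, which bears C3, N4 and C9, and partner B is `[CH2:6]=[CH2:8]`, which bears C6 and C8. In the drawn reactant, C9 carries the methylamino nitrogen N4 and is doubly bonded to C3. In the drawn product, C9 is a member of a three-membered ring. N4 then sits on C3. So C9-C8 forms, C9-C6 forms and N4-C3 forms, while C9-N4 breaks.

The forecaster reasoned that the lone pair on nitrogen pushes electron density along the chain. It reasoned that C9 should thereby be the nucleophilic site and C3 the electrophilic one, so that nitrogen could slide across while C9 engaged the alkene, but it mistook the cause: that polarity comes from the terminal imine nitrogen, whereas the lone pair on N4 pushes density toward C3. The forecaster argued that coupling a nitrogen shift with an addition to an unactivated alkene would demand much reorganisation at once. It thought that the stabilisation of the starting chain would be given up before the conjugation of the product could help. The alkene was expected to offer nothing that would ease the climb, so the forecaster concluded that the barrier would be high. For the geometry, the forecaster pictured the migrating nitrogen bridging both carbons unevenly. The old bond should be stretched but still present, and the new bond should be partly made, since the forecaster judged the middle carbon to pull the nitrogen toward itself. Making and breaking were expected to be about midway with the alkene carbons still at a distance, so the forecaster guessed a central transition state.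

What has to be known to test this? Where does the nitrogen stand at the saddle point? On the side it is heading for, the optimised structure has N4-C3 measuring 1.46 Å at the transition state, against N4-C3 measuring 1.38 Å at the product end of the path. On that distance, the blind forecast of 1.80 Å for N4-C3 at the transition state came out 0.34 Å too long. And the side it is leaving? There the geometry shows C9-N4 measuring 1.92 Å, starting from C9-N4 measuring 1.40 Å at the reactant end of the path. The blind forecast of 1.95 Å for C9-N4 at the transition state came out 0.03 Å too long, which counts as a hit.

How close has the alkene come? At the ring-forming contacts, C9-C8 at the transition state, 2.40 Å, is shorter than C9-C6, 2.68 Å.

Distances alone leave open how much bonding stands behind them. A convention is needed here: the charges are IAO charges and the bond orders are of Wiberg's kind, in the IAO basis, at B3LYP-D3(BJ)/def2-SVP. For the migrating nitrogen, N4-C3 has covered 74% of the way to its product bond order at the transition state, and C9-N4 has covered 58% of the way to its product bond order. For the ring, C9-C8 has covered 17% of the way to its product bond order, and C9-C6 has covered 13% of the way to its product bond order. The alkene itself keeps a C8-C6 bond order of 1.85. In what sequence do the changes come? In the calculation, along the path N4-C3 changes before C9-N4, and along the path C9-C8 lags behind C9-N4. Does the path pause anywhere? By the computed profile, the path has a single stage. Averaged over the bonds, the four forming and breaking bonds have made 40% of their change in bond order on average at the transition state. As to where the saddle point lies, the blind forecast that the transition state would be central holds: this is a central transition state.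

Which way does charge move between the two molecules? By the orbital energies, the gap from the HOMO of partner A to the LUMO of partner B at B3LYP-D3(BJ)/def2-SVP, 5.2 eV, is smaller than the gap from the HOMO of partner B to the LUMO of partner A at B3LYP-D3(BJ)/def2-SVP, 7.2 eV. At the saddle point itself, partner B has given up 0.07 e of charge at the transition state.

How high is the climb? The convention comes beforehand: what follows is electronic energy at ωB97M-V/def2-TZVP on geometries from B3LYP-D3(BJ)/def2-SVP in the gas phase wherever nothing else is named, with each barrier counted from the separated molecules. Does the answer depend on the functional? One of the three methods yields a barrier of 46.9 kcal/mol in electronic energy above the separated molecules at B3LYP-D3(BJ)/def2-SVP in the gas phase. Another returns a barrier of 49.6 kcal/mol in electronic energy above the separated molecules at M06-2X/def2-TZVP//B3LYP-D3(BJ)/def2-SVP in the gas phase. The third leaves a barrier of 47.3 kcal/mol in electronic energy above the separated molecules at ωB97M-V/def2-TZVP//B3LYP-D3(BJ)/def2-SVP in the gas phase. Against this number, the blind forecast of 42.0 kcal/mol for the barrier in electronic energy above the separated molecules at ωB97M-V/def2-TZVP//B3LYP-D3(BJ)/def2-SVP in the gas phase came out 5.3 kcal/mol too low.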